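The step `N#C[C-:6]([N+:9](C1CC1)=[CH2:5])[C:3](C1CCC1)=[O:1]>>N#C[C:6]1=[C:3](C2CCC2)[O:1][CH2:5][N:9]1C1CC1` has to make one new bond, C5-O1, and the drawing shows no atom pair that comes apart outright. Around that new bond, C3-O1 drops to a single bond, N9-C5 drops to a single bond, and C6-C3 rises to a double bond. In the reactant, N9 bears a formal positive charge, carries the cyclopropyl ring and is doubly bonded to the methylene carbon C5. The neighbouring C6 bears a formal negative charge, the cyano group and the acyl carbon C3, and C3 holds the cyclobutyl ring and the carbonyl oxygen O1. The product is neutral, and C6, C3, O1, C5 and N9 now make up a five-membered ring. The step drawn here, read from left to right, is a ring closure of an acyl azomethine ylide to a 4-oxazoline.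

The saddle point and the minima on both sides were optimised at B3LYP-D3(BJ)/def2-SVP, and each other level below is a single-point energy on those geometries. The setting, unless another is named: electronic energy, B3LYP-D3(BJ)/def2-SVP, the gas phase, with a barrier measured from the reactant at its lowest located minimum. How far does the barrier of this ring closure differ from level to level? How high does it stand at each level? And what energy separates reactant and product?

The dispersion term comes up for inspection at the start. At B3LYP-D3(BJ)/def2-SVP, in electronic energy, the D3(BJ) dispersion term moves the barrier, counted from the reactant at its lowest located minimum, by 0.5 kcal/mol: the two values count as about the same. Further levels exchange the functional, and some of them the basis set as well. Next in line, going from B3LYP-D3(BJ)/def2-SVP to PBE0-D3(BJ)/def2-TZVP//B3LYP-D3(BJ)/def2-SVP, in electronic energy in the gas phase, lowers the barrier, counted from the reactant at its lowest located minimum, by 1.5 kcal/mol. A different functional with the same basis set comes then: going from B3LYP-D3(BJ)/def2-SVP to ωB97M-V/def2-TZVP//B3LYP-D3(BJ)/def2-SVP, in electronic energy in the gas phase, lowers the barrier, counted from the reactant at its lowest located minimum, by 1.9 kcal/mol. Two levels remain, and they share one functional and differ in basis set. For the first of them, going from B3LYP-D3(BJ)/def2-SVP to ωB97X-D/6-311+G(d,p)//B3LYP-D3(BJ)/def2-SVP, in electronic energy in the gas phase, lowers the barrier, counted from the reactant at its lowest located minimum, by 1.5 kcal/mol. For the second, going from B3LYP-D3(BJ)/def2-SVP to ωB97X-D/def2-SVP//B3LYP-D3(BJ)/def2-SVP, in electronic energy in the gas phase, moves the barrier, counted from the reactant at its lowest located minimum, by 0.8 kcal/mol: the two values count as about the same.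

With the shifts told, the barriers themselves can stand in the same order of levels. With the saddle point and the minima on both sides kept as optimised at B3LYP-D3(BJ)/def2-SVP, the barrier in electronic energy above the reactant at its lowest located minimum in the gas phase comes to 10.1 kcal/mol at B3LYP-D3(BJ)/def2-SVP, 10.6 kcal/mol at B3LYP/def2-SVP, 8.6 kcal/mol at PBE0-D3(BJ)/def2-TZVP, 8.2 kcal/mol at ωB97M-V/def2-TZVP, 8.6 kcal/mol at ωB97X-D/6-311+G(d,p) and 9.3 kcal/mol at ωB97X-D/def2-SVP.

Now the two ends of the path, reactant and product, taken level by level in that order. The calculation returns a reaction energy that comes to -5.7 kcal/mol in electronic energy between the reactant and the product, each at its lowest located minimum at B3LYP-D3(BJ)/def2-SVP in the gas phase, with a reaction energy that comes to -7.4 kcal/mol in electronic energy between the reactant and the product, each at its lowest located minimum at B3LYP/def2-SVP//B3LYP-D3(BJ)/def2-SVP in the gas phase beside it. The next pair of levels brings a reaction energy that comes to -10.3 kcal/mol in electronic energy between the reactant and the product, each at its lowest located minimum at PBE0-D3(BJ)/def2-TZVP//B3LYP-D3(BJ)/def2-SVP in the gas phase and a reaction energy that comes to -12.1 kcal/mol in electronic energy between the reactant and the product, each at its lowest located minimum at ωB97M-V/def2-TZVP//B3LYP-D3(BJ)/def2-SVP in the gas phase. The pair that shares one functional closes the series with a reaction energy that comes to -10.1 kcal/mol in electronic energy between the reactant and the product, each at its lowest located minimum at ωB97X-D/6-311+G(d,p)//B3LYP-D3(BJ)/def2-SVP in the gas phase and a reaction energy that comes to -11.0 kcal/mol in electronic energy between the reactant and the product, each at its lowest located minimum at ωB97X-D/def2-SVP//B3LYP-D3(BJ)/def2-SVP in the gas phase.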